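Start with the groups on the reacting atoms in `CC[C:6](=[O:5])/[C:9](c1cccnc1)=[C:2](/C)[O:8][SiH3:1]>>CC/[C:6]([O:5][SiH3:1])=[C:9](\c1cccnc1)[C:2](C)=[O:8]`. On the left, the silyl group sits on O8, and O8 sits on C2, which also carries a methyl group. Next to C2 stands C9, which bears a pyridine ring. C9 is joined to C6, which carries an ethyl group and the carbonyl oxygen O5. So you have a chain of five atoms, O8, C2, C9, C6 and O5, with an oxygen at each end.

As drawn, from left to right, this step is a 1,5-shift of a silyl group between the two oxygens of a silyl enol ether of a 1,3-dicarbonyl compound.

What must change? The O8-Si1 bond breaks and the O5-Si1 bond forms. C6-C9 rises to a double bond and C2-O8 gains double-bond character. O5-C6 drops to a single bond, and so does C9-C2.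

What could you say from the drawing alone? The forecaster pictured the two oxygens bracketing the silicon in a cyclic transition state. It expected silicon to be roughly pentacoordinate there, with one oxygen entering and the other leaving. The forecaster reasoned that silicon tolerates such an arrangement well, so bond breaking and bond making should be well synchronized. The barrier should stay clearly below what a carbon-to-carbon shift would demand. For the two ends, the forecaster reasoned that reactant and product are near-degenerate isomers. It thought that the ethyl group would support the enol double bond slightly more than the methyl group. It judged a methyl ketone marginally better than an ethyl ketone, so the product should be very slightly favoured.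

Now to the calculation. Unless something else is named, an energy here is an electronic energy at ωB97M-V/def2-TZVP on geometries from B3LYP-D3(BJ)/def2-SVP in the gas phase, and a barrier is counted from the reactant at its lowest located minimum. This saddle point carries a barrier in electronic energy above the reactant at its lowest located minimum at ωB97M-V/def2-TZVP//B3LYP-D3(BJ)/def2-SVP in the gas phase that comes to 4.9 kcal/mol. The blind forecast of 19.0 kcal/mol for the barrier in electronic energy above the reactant at its lowest located minimum at ωB97M-V/def2-TZVP//B3LYP-D3(BJ)/def2-SVP in the gas phase came out 14.1 kcal/mol too high.

What happens when you step away from the bare electronic energy? Next on the ladder stands a barrier in electronic energy with zero-point energy above the reactant at its lowest located minimum at ωB97M-V/def2-TZVP//B3LYP-D3(BJ)/def2-SVP in the gas phase that comes to 4.9 kcal/mol. One rung on, you meet a barrier in enthalpy above the reactant at its lowest located minimum at ωB97M-V/def2-TZVP//B3LYP-D3(BJ)/def2-SVP in the gas phase that comes to 4.5 kcal/mol. Then comes a barrier in free energy (harmonic, 1 atm) above the reactant at its lowest located minimum at ωB97M-V/def2-TZVP//B3LYP-D3(BJ)/def2-SVP in the gas phase that comes to 5.4 kcal/mol. Changing the standard state, you read a barrier in free energy (harmonic, 1 M) above the reactant at its lowest located minimum at ωB97M-V/def2-TZVP//B3LYP-D3(BJ)/def2-SVP in the gas phase that comes to 5.4 kcal/mol.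

What about soft vibrations? The treatment of low modes after Grimme gives each vibration an entropy between that of a harmonic oscillator and that of a free rotor, the softer the vibration the closer to the rotor, while zero-point energy and enthalpy stay harmonic. That treatment gives a barrier in free energy (low modes after Grimme, 1 atm) above the reactant at its lowest located minimum at ωB97M-V/def2-TZVP//B3LYP-D3(BJ)/def2-SVP in the gas phase that comes to 5.4 kcal/mol. With the other standard state you have a barrier in free energy (low modes after Grimme, 1 M) above the reactant at its lowest located minimum at ωB97M-V/def2-TZVP//B3LYP-D3(BJ)/def2-SVP in the gas phase that comes to 5.4 kcal/mol.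

From where do you count? A second starting point gives a barrier in electronic energy above the minimum at the reactant end of the path at ωB97M-V/def2-TZVP//B3LYP-D3(BJ)/def2-SVP in the gas phase that comes to 4.1 kcal/mol.

Where does the step lead? The step has a reaction energy in electronic energy between the minima at the two ends of the path at ωB97M-V/def2-TZVP//B3LYP-D3(BJ)/def2-SVP in the gas phase that comes to -0.7 kcal/mol. The geometry level gives a reaction energy in electronic energy between the minima at the two ends of the path at B3LYP-D3(BJ)/def2-SVP in the gas phase that comes to -0.8 kcal/mol. You also find a reaction energy in electronic energy between the separate, relaxed molecules of the two sides at ωB97M-V/def2-TZVP//B3LYP-D3(BJ)/def2-SVP in the gas phase that comes to 0.2 kcal/mol. The blind forecast of -1.5 kcal/mol for the reaction energy in electronic energy between the separate, relaxed molecules of the two sides at ωB97M-V/def2-TZVP//B3LYP-D3(BJ)/def2-SVP in the gas phase came out 1.7 kcal/mol too low, which counts as a hit.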